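What can be read from the drawing before any number is asked for? The reactant is `C/C(N)=C(/C)CC=O`, with labels `C/[C:4](N)=[C:1](/C)[CH2:7][CH:3]=O`. C4 carries a methyl group and an amino group and is doubly bonded to C1. C1 carries a methyl group of its own and the methylene carbon C7. C7 is joined to C3, the carbon of the formyl group. In the product `C[C@@:4](N)([CH:3]=O)[C:1](C)=[CH2:7]` the formyl carbon sits on C4, which now bears methyl, amino and formyl groups and a single bond to C1.

Which bonds must change for that? C4-C3 forms. C7-C3 breaks. C4-C1 drops to a single bond, and C7-C1 rises to a double bond. The reacting atoms C4, C1, C7 and C3 form a ring of four atoms at the transition state.

What would one expect from the structures alone? The forecaster reasoned that the amino group on C4 pushes electron density toward C1 and so helps to release C3 from C7. It pictured the departing formyl carbon with carbanion-like character and C4 with iminium-like character, and it thought that these partial charges would recombine in the new bond. The forecaster argued that this polarisation should make the four-centre shift cheaper, but that the tight cyclic arrangement and the building of a quaternary carbon at C4 would still cost energy. The forecaster reasoned that the cleavage is assisted and that the new bond should become strong only once C3 has swung over, so it expected C7-C3 to change before C4-C3. Both partial bonds were expected to coexist at the top, so the path should run in one stage. The forecaster judged reactant and product to be of comparable stability, so it expected a central transition state.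

What has to be fixed before any number can be read? Two conventions. On energies: unless something else is named, an energy here is an electronic energy at B3LYP-D3(BJ)/def2-SVP in the gas phase, and a barrier is counted from the minimum at the reactant end of the path. On bonding: the bond orders are of Wiberg's kind, in the IAO basis and the charges are IAO charges.

How do the two bonds to C3 stand in the middle of the stretch? In the calculation, 50% into the stretch of the path in which the bonds change, the electronic energy at B3LYP-D3(BJ)/def2-SVP in the gas phase stands at 62.4 kcal/mol above the minimum at the reactant end of the path; C4-C3 is 2.04 Å long (bond order 0.41), C7-C3 is 2.01 Å long (0.48). Where on this stretch is the top? The transition state lies at 51% of the stretch of the path in which the bonds change. On its position: the blind forecast that the transition state would be central holds: judged by how far the bond changes have come, the transition state is central.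

What remains of the old bond near the product end, and what does the new one look like there? The computed path shows that 97% into the stretch of the path in which the bonds change, the electronic energy at B3LYP-D3(BJ)/def2-SVP in the gas phase stands at 26.8 kcal/mol above the minimum at the reactant end of the path; C4-C3 is 1.61 Å long (bond order 0.88), C7-C3 is 2.47 Å long (0.09).

Is there a pause anywhere between these points? The blind forecast that the path would run in one stage holds: along the path the bonds change in one stage. Turning to the sequence of the two bonds to C3: the forecast that C7-C3 would change before C4-C3 along the path has the numbers leaning in its favour: the bond orders in the middle of the stretch put the breaking of C7-C3 ahead, though the lead is not wide enough on every measure for a firm call.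

How high is the top? The path's own level yields a 62.5 kcal/mol barrier in electronic energy above the minimum at the reactant end of the path at B3LYP-D3(BJ)/def2-SVP in the gas phase. A second level on the same geometry has a 63.8 kcal/mol barrier in electronic energy above the minimum at the reactant end of the path at ωB97M-V/def2-TZVP//B3LYP-D3(BJ)/def2-SVP in the gas phase. As to the height, the blind forecast of 38.0 kcal/mol for the barrier in electronic energy above the minimum at the reactant end of the path at B3LYP-D3(BJ)/def2-SVP in the gas phase was 24.5 kcal/mol too low.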